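Look at the step with me: `C[C:1]#[N+:9][O-:3].[CH2:8]=[O:2]>>C[C:1]1=[N:9][O:3][CH2:8][O:2]1`. As drawn, from left to right, this step is a 1,3-dipolar cycloaddition of a nitrile oxide to a carbonyl group.

Which bonds do you have to make? C1-O2 forms, joining the nitrile carbon to the carbonyl oxygen, and O3-C8 forms, joining the oxide oxygen to the carbonyl carbon. And which bonds are gone? No pair of atoms separates: O2-C8 drops from a double to a single bond, and C1-N9 drops from a triple to a double bond. What are the molecules on the two sides? On the left you have two: the nitrile oxide `C[C:1]#[N+:9][O-:3]` and formaldehyde `[CH2:8]=[O:2]`. On the right you have one, `C[C:1]1=[N:9][O:3][CH2:8][O:2]1`, a five-membered ring of two carbons, two oxygens and one nitrogen. What sits at the reacting atoms? C1 carries a methyl group, and C8 carries two hydrogens. On the left, N9 bears a formal plus charge and O3 a formal minus charge; on the right, neither atom bears a formal charge.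

Both reaction energies are taken between the separate, relaxed molecules of the two sides, the reactant side's energy being taken off the product side's; the class is one in which two molecules become one; a single level serves throughout, B3LYP-D3(BJ)/def2-SVP in the gas phase, for geometries and harmonic frequencies too; for the free energies every species is an ideal gas at 1 atm and 298.15 K; the entropy term is minus the temperature times the change of entropy, product side less reactant side, a plus sign for entropy lost. A correction of +16.1 kcal/mol leads from this step's reaction energy of -36.7 kcal/mol in electronic energy to -20.6 kcal/mol in free energy. The entropy term, taken alone, is +12.7 kcal/mol: joining two molecules into one turns translation and rotation into vibration; zero-point energy and thermal enthalpy account for the other +3.4 kcal/mol of the correction. For the 30,148 computed steps of whatever class in which two molecules become one, the largest with 28 non-hydrogen atoms, the median of the corrections is +18.1 kcal/mol and four in five fall between +16.0 kcal/mol and +19.8 kcal/mol; where no class is known, the rule by the count of molecules serves: add 18.1 kcal/mol to the electronic reaction energy and keep a margin of 2.1 kcal/mol. That count is mostly of cycloadditions, though, and a whole class of any kind can lie outside its margin, often at about 15 kcal/mol. Counting this class alone, 75 steps give a median correction of +17.4 kcal/mol, four in five between +16.2 kcal/mol and +18.4 kcal/mol; this step's own correction lies under that range. Knowing the class sharpens the estimate: add 17.4 kcal/mol to the electronic reaction energy of a further step to reach the one in free energy, margin 1.2 kcal/mol (that range's widest reach from the median: at least four in five of the counted corrections are inside that margin); such a margin covers the correction alone and says nothing of how accurate either reaction energy is. For this step the count of molecules alone leads to -18.6 kcal/mol, the calculation to -20.6 kcal/mol: a gap of 2.0 kcal/mol, inside the count's margin of 2.1 kcal/mol. Worked with the class's median, -36.7 kcal/mol plus 17.4 kcal/mol comes to -19.3 kcal/mol, which lies 1.3 kcal/mol from the computed -20.6 kcal/mol, outside the class's margin of 1.2 kcal/mol; of the two the class's rule lands nearer.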